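How do I read this step, with a ring on one side and two molecules on the other, and what does it come to in numbers?

Begin with what is drawn around the reacting atoms in `CO[C:7]1=[C:5](c2ccncc2)[CH2:9][C:2](=O)[O:6][CH2:1]1`. C5 carries a pyridine ring, attached through the ring carbon opposite the nitrogen, and C7 carries a methoxy group. C2 is the carbonyl carbon of a cyclic ester, and O6 is the ester oxygen inside the ring. C9 and C1 are both methylene carbons: C9 links C5 to C2, and C1 links C7 to O6. The ring of this molecule has six members.

The whole step as drawn is `CO[C:7]1=[C:5](c2ccncc2)[CH2:9][C:2](=O)[O:6][CH2:1]1>>CO[C:7]([C:5](c1ccncc1)=[CH2:9])=[CH2:1].O=[C:2]=[O:6]`.

As drawn, from left to right, this step is a retro-hetero-Diels-Alder loss of carbon dioxide from a 3,6-dihydro-2-pyranone to a diene.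

On the right stand two molecules: the open-chain diene `[CH2:1]=[C:7](OC)[C:5](=[CH2:9])c1ccncc1` and carbon dioxide `O=[C:2]=[O:6]`. Two bonds break, C9-C2 and C1-O6. They flank O6-C2, one at each end of it. Cutting them divides the ring into a piece of two atoms, C2 and O6, and a chain of four carbons, C9, C5, C7 and C1. In the small piece, O6-C2 rises to a double bond, and C2 now has a double bond to each of its two oxygens. In the chain, C9-C5 rises to a double bond. C7-C1 rises to a double bond as well. C5-C7, the double bond of the ring, drops to a single bond. C9 and C1 are now the two methylene ends of the diene, and C5 and C7 are its inner carbons.

Both reaction energies are taken between the separate, relaxed molecules of the two sides, the reactant side's energy being taken off the product side's; geometries, harmonic frequencies and energies are all computed at B3LYP-D3(BJ)/def2-SVP in the gas phase; throughout this class one molecule becomes two. The electronic reaction energy of this step, -0.9 kcal/mol, becomes -4.4 kcal/mol with zero-point energy: the correction amounts to -3.5 kcal/mol. Splitting one molecule into two turns some vibrations into free motion; each vibration holds zero-point energy even at absolute zero, and the product side carries less of that energy. Whatever the class, over 8,144 computed steps in which one molecule becomes two, the largest with 24 non-hydrogen atoms, the median of the corrections is -3.8 kcal/mol and four in five fall between -5.0 kcal/mol and -2.4 kcal/mol; so a step of no known class is estimated by its electronic reaction energy less 3.8 kcal/mol, with 1.4 kcal/mol as the margin. In this class by itself 492 steps are counted: a median correction of -3.6 kcal/mol, with four in five from -3.9 kcal/mol to -3.3 kcal/mol; the step told here stands inside that range. On a further step of the class the estimate of the reaction energy with zero-point energy is its electronic reaction energy less 3.6 kcal/mol, give or take 0.3 kcal/mol, that range's farthest reach from its median; the two margins come from how far the corrections scatter; the error of the level itself is in neither. Worked on this step, the rule by the count of molecules gives -4.7 kcal/mol; computed: -4.4 kcal/mol; 0.3 kcal/mol apart, inside the count's margin of 1.4 kcal/mol. The class's rule, worked likewise: -0.9 kcal/mol less 3.6 kcal/mol gives -4.5 kcal/mol, 0.1 kcal/mol from the computed -4.4 kcal/mol, inside the class's margin of 0.3 kcal/mol; of the two the class's rule lands nearer.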